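Start with what the drawing alone allows one to say. The step is `C/[N+:1]([CH2-:7])=[CH:4]/[C:8](C)=O.OC[C:9]#[CH:6]>>C[N:1]1[CH2:7][CH:6]=[C:9](CO)[C@@H:4]1[C:8](C)=O`. In `[CH2-:7]/[N+:1](C)=[CH:4]\[C:8](C)=O` an acetyl group sits on C4, a methyl group sits on N1, and C7 is a bare methylene end. The partner is an alkyne whose C6 carries hydrogen and whose C9 carries the group that varies: hydroxymethyl in `[CH:6]#[C:9]CO`, dimethoxyboryl in `[CH:6]#[C:9]B(OC)OC`. Two bonds form, C4-C9 and C7-C6. The product of each member holds a five-membered ring. The varied group therefore stands directly on an atom that gains a bond.

What could a group in that position do to the barrier? The forecaster reasoned that C7 would be strongly nucleophilic and that the barrier would depend mainly on how low the alkyne's empty orbital would lie. It argued that the vacant orbital on boron would still withdraw electron density from the triple bond despite the two methoxy groups, and that C6 would become the electrophilic end. The forecaster judged that the hydroxymethyl group would neither lower the acceptor orbital nor polarize the triple bond. It concluded that the dimethoxyboryl member should have the lower barrier and guessed a figure for the gap.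

Unless something else is named, an energy here is an electronic energy at ωB97M-V/def2-TZVP on geometries from B3LYP-D3(BJ)/def2-SVP in the gas phase, and a barrier is counted from the separated molecules. The blind forecast that the dimethoxyboryl member would have the lower barrier holds: the barrier in electronic energy above the separated molecules at ωB97M-V/def2-TZVP//B3LYP-D3(BJ)/def2-SVP in the gas phase for the hydroxymethyl member, 4.5 kcal/mol, is higher than that for the dimethoxyboryl member, 0.4 kcal/mol. Taken member against member, the barrier in electronic energy above the separated molecules at ωB97M-V/def2-TZVP//B3LYP-D3(BJ)/def2-SVP in the gas phase of the dimethoxyboryl member lies 4.1 kcal/mol below that of the hydroxymethyl member. The blind forecast of 5.0 kcal/mol for the gap by which the dimethoxyboryl member would lie below the other, both barriers taken in electronic energy above the separated molecules at ωB97M-V/def2-TZVP//B3LYP-D3(BJ)/def2-SVP in the gas phase, came out 0.9 kcal/mol too large, which counts as a hit.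

A pair of barriers leaves open what happens at the two saddle points. What has to be known next is how far each new bond has come. Bond orders are Wiberg bond orders in the IAO basis, at B3LYP-D3(BJ)/def2-SVP. The group sits on C9. The bond to ask about here is C4-C9. The two members are about the same in the mean share of their change in bond order that the two forming bonds have made and the share of its change in bond order that C4-C9 has made, all at the transition state.

The other new bond is C7-C6, on the alkyne carbon that carries hydrogen. C7-C6 has made 29% of its change in bond order at the transition state of the hydroxymethyl member, and C7-C6 has made 34% of its change in bond order at the transition state of the dimethoxyboryl member. Which of the two new bonds stands further along in the dimethoxyboryl member? At the transition state of the dimethoxyboryl member, C4-C9 is less advanced than C7-C6.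

How evenly do the two bonds change in each member? The synchronicity at the transition state of the hydroxymethyl member, 0.76, is larger than that at the transition state of the dimethoxyboryl member, 0.56. And where on the path do the saddle points stand? The transition state is early in both members.

Where does the step end? The reaction energy in electronic energy between the separate, relaxed molecules of the two sides at ωB97M-V/def2-TZVP//B3LYP-D3(BJ)/def2-SVP in the gas phase for the hydroxymethyl member, -75.7 kcal/mol, is lower than that for the dimethoxyboryl member, -65.9 kcal/mol.

One last check takes the barriers from the method that supplied the geometries. The barrier in electronic energy above the separated molecules at B3LYP-D3(BJ)/def2-SVP in the gas phase for the hydroxymethyl member, 1.0 kcal/mol, is higher than that for the dimethoxyboryl member, -5.9 kcal/mol.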